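Let us put the two reactants side by side on the board: `C[C:2](=[N:7]\N)/[C:6](N)=[CH:1]/N` for the hydrogen member and `C/[C:1](N)=[C:6](N)\[C:2](C)=[N:7]\N` for the methyl member. In both, a chain of four atoms runs C1, C6, C2, N7. C1 carries an amino group, C6 carries an amino group, C2 carries a methyl group and N7 carries an amino group. The one thing we change sits on C1 itself, where a hydrogen is replaced by a methyl group. C1 is an atom that receives a new bond: C1-N7 forms, and the products `C[C:2]1=[C:6](N)[CH:1](N)[N:7]1N` and `C[C@@:1]1(N)[N:7](N)[C:2](C)=[C:6]1N` each hold a four-membered ring. As drawn, C6-C1 drops to a single bond, C6-C2 rises to a double bond, and C2-N7 drops to a single bond.

What would one expect from the drawings alone? The forecaster reasoned that the groups on C1 would be pressed against those on N7 and C2 as the small ring closes. It reasoned that a ring carbon with three heavy neighbours besides the new bond would be costlier to build than one that keeps a hydrogen. The forecaster thought that electron donation from the methyl group might help C1 reach N7, but it judged that help to be minor. The forecaster expected the hydrogen member to have the lower barrier, and it expected the gap between the two to be small.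

Before any energy goes on the board, the convention: barriers are counted from the reactant as the data set optimised it on its own; unless something else is named they are given in electronic energy, in the gas phase, at B3LYP-D3/TZVP. The energies are the RGD1 data set's own, at B3LYP-D3/TZVP; the set assigned each saddle point to its reaction with a trained classifier and reports no path followed from any of them at a DFT level; bond orders and charges are ours, at B3LYP-D3(BJ)/def2-SVP on the data set's geometries. On which member sits where, the blind forecast that the hydrogen member would have the lower barrier does not hold: the barrier in electronic energy at B3LYP-D3/TZVP in the gas phase (above the reactant as the data set optimised it on its own) for the hydrogen member, 38.6 kcal/mol, is higher than that for the methyl member, 33.3 kcal/mol. As for the size of the gap, the blind forecast of 2.0 kcal/mol for the gap by which the hydrogen member would lie below the other, both barriers taken in electronic energy at B3LYP-D3/TZVP in the gas phase (above the reactant as the data set optimised it on its own), came out 7.3 kcal/mol too large. Going from one member to the other, we write that the barrier in electronic energy at B3LYP-D3/TZVP in the gas phase (above the reactant as the data set optimised it on its own) of the methyl member lies 5.3 kcal/mol below that of the hydrogen member.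

Now we look at the two saddle points, in each of which the reacting atoms form a ring of four atoms. The changed group stands on C1. The bond to ask about is C1-N7. The optimised structures show a C1-N7 distance of 1.98 Å at the transition state of the hydrogen member and a C1-N7 distance of 2.01 Å at the transition state of the methyl member. On position, the transition state is central in both members.

Next we ask what charge sits on the two atoms of the new bond, and for that we need a definition: bond orders are Wiberg bond orders in the IAO basis and charges are IAO charges, at B3LYP-D3(BJ)/def2-SVP on the data set's geometries. At the carbon that carries the changed group, the charge on C1 at the transition state of the methyl member, 0.21 e, is more positive than that at the transition state of the hydrogen member, 0.05 e. At the nitrogen partner, the charge on N7 at the transition state of the hydrogen member, -0.24 e, and that at the transition state of the methyl member, -0.26 e, are about the same.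

What remains is the product side of each step, and here the reaction energy in electronic energy at B3LYP-D3/TZVP in the gas phase (between the molecules of the two sides, each as the data set optimised it on its own) for the methyl member, 22.2 kcal/mol, is lower than that for the hydrogen member, 27.7 kcal/mol.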